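In `CC(C)(C)/[CH:5]=[CH:4]/C(=[OH+])[C:3](Cl)=[CH2:7]>>CC(C)(C)[C@H:5]1[CH2:7][C+:3](Cl)C(O)=[CH:4]1` one bond has to be made, C7-C5, and none has to be broken. C7 is the methylene end of the reactant and carries two hydrogens on both sides of the arrow; C5 carries one hydrogen and the tert-butyl group. C7-C3 drops to a single bond, and C4-C5 drops to a single bond. The carbon chain of the reactant runs from C7 through C3, which bears the chlorine, to the carbon of the protonated carbonyl group, then through C4 to C5. C7 and C5 are the two ends of that chain, so joining them closes a ring. The drawn product holds a five-membered ring of carbon atoms. The former carbonyl carbon carries a hydroxyl group there and is joined to C4 by a double bond, while the formal positive charge, drawn on oxygen in the reactant, is drawn on C3 in the product. As drawn, from left to right, this step is a Nazarov cyclisation.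

Along this path, the level is B3LYP-D3(BJ)/def2-SVP in the gas phase and the energies are given in electronic energy, unless something else is named; a barrier is counted from the minimum at the reactant end of the path. By bond order is meant the Wiberg bond order in the IAO basis, by charge the IAO charge. How long is C7-C5 at the midpoint of the stretch in which the bonds change, and what is its bond order? 50% into the stretch of the path in which the bonds change, the electronic energy at B3LYP-D3(BJ)/def2-SVP in the gas phase stands at 16.9 kcal/mol above the minimum at the reactant end of the path; C7-C5 is 2.19 Å long (bond order 0.36). Where does the transition state lie? The transition state comes at 54% of the stretch of the path in which the bonds change. How high is the barrier? The calculation yields a barrier in electronic energy above the minimum at the reactant end of the path at B3LYP-D3(BJ)/def2-SVP in the gas phase that comes to 17.0 kcal/mol. Beside it stands a barrier in electronic energy above the minimum at the reactant end of the path at ωB97M-V/def2-TZVP//B3LYP-D3(BJ)/def2-SVP in the gas phase that comes to 16.5 kcal/mol. How far has the bond change come at the transition state? Judged by how far the bond change has come at the transition state, 41% (under 40% early, over 60% late), the transition state is central; the per cent of the stretch says where it lies on the way, which is another measure. At what point of the stretch has C7-C5 reached half of its change? C7-C5 reaches half of its change at 60% of the stretch of the path in which the bonds change. Along the path the bonds change in one stage. What bond order has C7-C5 reached at the close of that stretch? 100% into the stretch of the path in which the bonds change, the electronic energy at B3LYP-D3(BJ)/def2-SVP in the gas phase stands at 1.6 kcal/mol above the minimum at the reactant end of the path; C7-C5 is 1.58 Å long (bond order 0.93). At 100% of that stretch the path is not yet at its end: the energy there lies 6.3 kcal/mol above the minimum at the product end of the path. The calculation gives a reaction energy in electronic energy between the minima at the two ends of the path at B3LYP-D3(BJ)/def2-SVP in the gas phase that comes to -4.7 kcal/mol.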